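Which bonds change in this step, and what margin do I keep on a further step of the same class?

A good place to begin is with what sits on the reacting atoms in `CC[C:2](CC)([CH2:3]C(C)=O)[S@:9](C)=[O:8]>>CC[C:2](CC)=[CH:3]C(C)=O.C[S:9][OH:8]`. The step drawn here, read from left to right, is a sulfoxide syn elimination. On the left stands one molecule, which is both a sulfoxide and a ketone. C2 carries two ethyl groups and is bonded to S9 and to C3. S9 carries a methyl group and O8, drawn with a double bond to sulfur. C3 is a methylene carbon: it carries H3, a second hydrogen and the acetyl group, whose carbonyl carbon is bonded directly to C3. On the right stand two molecules. One is the unsaturated ketone `CC[C:2](=[CH:3]C(C)=O)CC`, with its two ethyl groups on C2 and its acetyl group on C3. The other is the small molecule `C[S:9][OH:8]`, a sulfenic acid, in which S9 is singly bonded to the methyl group and to O8, and O8 is bonded to the former H3. The new bond on the product side is H3-O8: H3 passes from C3 to O8. Gone are H3-C3 and C2-S9. C3-C2 rises to a double bond.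

All energies are electronic energies in the gas phase; both levels are run on one set of geometries, from B3LYP-D3(BJ)/def2-SVP; a reaction energy is the difference between the separate, relaxed molecules of the two sides. This step's reaction energy is 8.7 kcal/mol at B3LYP-D3(BJ)/def2-SVP and 11.9 kcal/mol at B3LYP-D3(BJ)/def2-TZVP, a shift of +3.2 kcal/mol. In this class, with 87 steps counted, shifts run from +2.9 kcal/mol to +6.2 kcal/mol in eight cases of ten, with a median of +5.3 kcal/mol; this step, one of those counted, lies inside that span. Given a further step of the class, the class's rule gives that step's reaction energy at B3LYP-D3(BJ)/def2-TZVP as the one at B3LYP-D3(BJ)/def2-SVP plus 5.3 kcal/mol, give or take 2.4 kcal/mol, as far as that span reaches from the median; that margin is on the change of level alone. On this step: 8.7 kcal/mol plus 5.3 kcal/mol gives 14.0 kcal/mol; the value computed at B3LYP-D3(BJ)/def2-TZVP is 11.9 kcal/mol, 2.1 kcal/mol away, inside the margin.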